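Start with the groups at the reacting atoms of the alkene `C/[CH:3]=[CH:8]/Sc1ccccc1`: what sits on C3, and what on C8? C3 carries a methyl group and one hydrogen, C8 carries one hydrogen and a sulfur atom that also holds a phenyl ring, and the methyl group and the sulfur are drawn trans across the double bond. The other molecule is diazomethane, `[CH2:4]=[N+:7]=[N-:9]`, where C4 is a methylene end, N7 the central nitrogen with a formal plus charge, and N9 the terminal nitrogen with a formal minus charge. The product side is one neutral molecule, `C[C@H:3]1[CH2:4][N:7]=[N:9][C@@H:8]1Sc1ccccc1`. As drawn, from left to right, this step is a 1,3-dipolar cycloaddition of a diazo compound to an alkene.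

What is new on the product side? You can read off that C4-C3 forms and N9-C8 forms, and these two new bonds close a five-membered ring of C3, C4, N7, N9 and C8. And what is gone? C3-C8 drops to a single bond, and C4-N7 drops to a single bond. N7 and N9 carry no formal charge in the ring, and the double bond between them lies inside it. C3 with its methyl group and C8 with its sulfur are neighbouring stereocentres.

By reaction energy is meant the difference between the separate, relaxed molecules of the two sides; the comparison is of electronic energies in the gas phase; the two levels differ in how the energy is computed, not in the structures: the geometries are those of B3LYP-D3(BJ)/def2-SVP. This step's reaction energy reads -33.7 kcal/mol at B3LYP-D3(BJ)/def2-SVP and -29.1 kcal/mol at B3LYP-D3(BJ)/def2-TZVP: the reaction energy shifts by +4.6 kcal/mol. In this class, with 719 steps counted, the shift has its median at +4.7 kcal/mol; +3.8 kcal/mol to +6.3 kcal/mol holds eight of ten; among those counted, this step lies inside that span. As to a further step of the class, the class's rule gives that step's reaction energy at B3LYP-D3(BJ)/def2-TZVP as the one at B3LYP-D3(BJ)/def2-SVP plus 4.7 kcal/mol, allowing 1.6 kcal/mol, that span's farthest reach from its median; the margin tells how well the one level can stand in for the other in this class, not how accurate either is. Applied to this step, the rule turns -33.7 kcal/mol into -29.0 kcal/mol (plus 4.7 kcal/mol), where B3LYP-D3(BJ)/def2-TZVP gives -29.1 kcal/mol, a gap of 0.1 kcal/mol, inside the margin. On the same geometries the more reliable ωB97M-V/def2-TZVP gives this step a reaction energy of -39.2 kcal/mol.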